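`c1ccc([C:2]#[N+:4][CH2-:5])cc1.C=[C:3]=[CH2:8]`

A phenyl group sits on C2 in the step `c1ccc([C:2]#[N+:4][CH2-:5])cc1.C=[C:3]=[CH2:8]>>C=[C:3]1[C:2](c2ccccc2)=[N:4][CH2:5][CH2:8]1`. C2 is triply bonded to N4, which bears the formal positive charge, and N4 carries C5, a methylene carbon with the formal negative charge. The partner is allene, a chain of three carbons joined by two double bonds: C3 is the central carbon and bears no hydrogen, and C8 is one of the two methylene ends.

The step drawn here, read from left to right, is a 1,3-dipolar cycloaddition of a nitrile ylide to an alkene.

Which atoms of the two molecules meet? The ylide reacts through its two end carbons, C2 and C5, and the allene through C3 and C8, the two carbons of one double bond. C2-C3 forms between the phenyl-bearing carbon and the central allene carbon. C5-C8 forms between the two methylene carbons.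

What becomes of the double bond that reacts? C3-C8 drops to a single bond.

What is new in the product? A five-membered ring now stands, built from four carbons and one nitrogen. C2 bears the phenyl group and a double bond to N4, C3 bears a methylene group outside the ring, and C5 and C8 are ring methylene carbons. The formal charges of the ylide are gone.

One level throughout, B3LYP-D3(BJ)/def2-SVP, geometries and harmonic frequencies included; 298.15 K, ideal gases at 1 atm each; in this class two molecules meet at the saddle point; each barrier is taken from the separated molecules. To reach a free energy of activation the electronic barrier is corrected for zero-point energy, for thermal enthalpy and, through minus the temperature times its change, for entropy. The electronic barrier of this step, 5.4 kcal/mol, becomes 17.8 kcal/mol in free energy: the correction amounts to +12.4 kcal/mol. The entropy term alone comes to +11.7 kcal/mol: at the saddle point two molecules move as one unit, and free motion has turned into vibration.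

250 steps counted for the class: a median correction of +13.2 kcal/mol, four in five between +12.6 kcal/mol and +13.9 kcal/mol; this step's correction lies under that range. The rule to carry over: electronic barrier plus 13.2 kcal/mol gives the barrier in free energy, within 0.7 kcal/mol for at least four in five counted steps. This step's own sum, 18.6 kcal/mol, misses the computed 17.8 kcal/mol by 0.8 kcal/mol: outside the margin.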